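Bonds to make in `CC[C:7]#[N+:8][CH2-:3].C[C:4]#[C:1]Br>>CC[C:7]1=[N:8][CH2:3][C:4](C)=[C:1]1Br`: C7-C1 and C3-C4, two new bonds between the two molecules.

The step drawn here, read from left to right, is a 1,3-dipolar cycloaddition of a nitrile ylide to an alkyne.

Nothing has to break outright: as drawn, each atom keeps every neighbour it starts with. The nitrile ylide is `[CH2-:3][N+:8]#[C:7]CC`, and its reacting end is a chain of three atoms, C7, N8 and C3. C7 carries the ethyl group and a triple bond to nitrogen. N8 has a formal positive charge and bears nothing beyond its two neighbours in the chain. C3 is a methylene end with a formal negative charge, so the ylide has both charges on adjacent atoms and is neutral overall.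

The alkyne is `C[C:4]#[C:1]Br`. C1 carries a bromine atom, C4 carries a methyl group, and the triple bond C1-C4 lies between them. The two alkyne ends are different, so the drawing commits to one orientation, and the labels say which. C7, the carbon with the ethyl group, pairs with C1, the carbon with the bromine. C3, the methylene end, pairs with C4, the carbon with the methyl group.

The product is `CC[C:7]1=[N:8][CH2:3][C:4](C)=[C:1]1Br`, and what is new in it is a ring of five atoms: C7, N8, C3, C4 and C1. C1-C4 drops to a double bond in that ring, with the bromine still on C1 and the methyl group still on C4. The ring also holds a carbon-nitrogen double bond at the carbon with the ethyl group, and both formal charges are gone.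

Both barriers are electronic energies in the gas phase, counted from the separated molecules, on geometries from B3LYP-D3(BJ)/def2-SVP.

The barrier of this step: 9.3 kcal/mol at M06-2X/def2-TZVP; 8.9 kcal/mol at ωB97M-V/def2-TZVP; the move, -0.4 kcal/mol.

Of its class 50 steps are computed alike: for them that move has a median of -0.3 kcal/mol, and eight of ten lie between -0.8 kcal/mol and +0.2 kcal/mol: this step lies inside that span.

Between M06-2X/def2-TZVP and ωB97M-V/def2-TZVP the class's median move is small, -0.3 kcal/mol: on a next step of this class computed alike it is the allowance that counts: 0.5 kcal/mol around the barrier at M06-2X/def2-TZVP with the median added, as in eight of ten or more of these steps.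

For this step too the sum came within the allowance: 9.0 kcal/mol, 0.1 kcal/mol from its barrier at ωB97M-V/def2-TZVP; with nothing added the two barriers lie 0.4 kcal/mol apart; this step is itself among the 50 steps counted.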